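What can be read off `CO[C:1](=[CH2:4])[O:2][CH2:5]/[CH:6]=[CH:8]/Br` before any energy is asked for? C1 carries a methoxy group, a double bond to the methylene carbon C4, and the oxygen O2. O2 is bonded to the methylene carbon C5, C5 to C6, and C6 is doubly bonded to C8, which bears the bromine. In the product `CO[C:1]([CH2:4][C@@H:8](Br)[CH:6]=[CH2:5])=[O:2]` the bromine still stands on C8, and C8 is now bonded to C4.

Which bonds have to change to get there? C4-C8 forms and O2-C5 breaks. C1-O2 rises to a double bond, and so does C5-C6. C4-C1 drops to a single bond, and so does C6-C8. At the saddle point the reacting atoms form a ring of six atoms, in the chair shape. The stationary points were optimised at B3LYP-D3(BJ)/def2-SVP in the gas phase; each further level is a single point on those structures.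

How high is the barrier, and how does its value depend on the level that is named with it? Before any value can be read, its convention has to be known: barriers are counted from the reactant at its lowest located minimum; unless something else is named they are given in electronic energy, in the gas phase, at B3LYP-D3(BJ)/def2-SVP.

What does each level give for this step? In the calculation, with the saddle point and the minima on both sides kept as optimised at B3LYP-D3(BJ)/def2-SVP, the barrier in electronic energy above the reactant at its lowest located minimum in the gas phase comes to 20.9 kcal/mol at B3LYP-D3(BJ)/def2-SVP, 26.9 kcal/mol at M06-2X/def2-TZVP and 26.2 kcal/mol at ωB97X-D/def2-TZVP.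

What does the step give back once the saddle point is passed? At the level of the geometry the calculation finds a -36.7 kcal/mol reaction energy in electronic energy between the separate, relaxed molecules of the two sides at B3LYP-D3(BJ)/def2-SVP in the gas phase. The next level yields a -34.4 kcal/mol reaction energy in electronic energy between the separate, relaxed molecules of the two sides at M06-2X/def2-TZVP//B3LYP-D3(BJ)/def2-SVP in the gas phase. The remaining one comes to a -37.6 kcal/mol reaction energy in electronic energy between the separate, relaxed molecules of the two sides at ωB97X-D/def2-TZVP//B3LYP-D3(BJ)/def2-SVP in the gas phase.

How large is the difference in barrier that a reader has to keep in mind when a level other than the geometry's own is quoted? Taken in the same order of levels, in electronic energy in the gas phase, the change from B3LYP-D3(BJ)/def2-SVP to M06-2X/def2-TZVP//B3LYP-D3(BJ)/def2-SVP raises the barrier, counted from the reactant at its lowest located minimum, by 5.9 kcal/mol. For the other level, in electronic energy in the gas phase, the change from B3LYP-D3(BJ)/def2-SVP to ωB97X-D/def2-TZVP//B3LYP-D3(BJ)/def2-SVP raises the barrier, counted from the reactant at its lowest located minimum, by 5.2 kcal/mol.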